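`C/[N+:4]([CH2-:3])=[CH:8]/[C:7](C)=O.COC(=O)O[CH:9]=[CH2:6]`

What happens to this ring closure when C8 carries an acetyl group in place of a hydrogen?

Let us start with the drawings. The acetyl member is `C/[N+:4]([CH2-:3])=[CH:8]/[C:7](C)=O.COC(=O)O[CH:9]=[CH2:6]>>COC(=O)O[C@H:9]1[CH2:3][N:4](C)[C@H:8]([C:7](C)=O)[CH2:6]1`, and the hydrogen member is `C[N+:4](=[CH2:8])[CH2-:3].COC(=O)O[CH:9]=[CH2:6]>>COC(=O)O[C@@H:9]1[CH2:3][N:4](C)[CH2:8][CH2:6]1`. Both use the same alkene, `[CH2:6]=[CH:9]OC(=O)OC`, with its methoxycarbonyloxy group on C9 and a methylene end at C6. The dipole differs in one place: `[CH2-:3]/[N+:4](C)=[CH:8]\[C:7](C)=O` has the acetyl group on C8, where `[CH2:8]=[N+:4]([CH2-:3])C` has hydrogen. Both dipoles carry a methyl group on N4 and a methylene end at C3.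

C8-C6 forms and C3-C9 forms. The new ring holds C3, N4, C8, C6 and C9, five atoms. The change therefore sits directly on an atom that gains a bond, C8, while C3 stands at the opposite end of the dipole, with N4 between them.

So the questions are these. What does the group do to the barrier? Which of the two new bonds responds at the transition state? What happens to the charges at the two ends of the dipole?

Take the barrier. For the energies here, the level is ωB97M-V/def2-TZVP//B3LYP-D3(BJ)/def2-SVP in the gas phase, the energies are given in electronic energy and a barrier is counted from the separated molecules, unless something else is named. In the calculation, going from the hydrogen member to the acetyl member raises the barrier in electronic energy above the separated molecules at ωB97M-V/def2-TZVP//B3LYP-D3(BJ)/def2-SVP in the gas phase by 7.2 kcal/mol, from -2.3 kcal/mol to 4.9 kcal/mol.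

Now look inside each transition state, and for that, bond orders are Wiberg bond orders in the IAO basis and charges are IAO charges, at B3LYP-D3(BJ)/def2-SVP. The group stands on C8. The bond to ask about next is C8-C6. How has it come along in each member? Here the two members are about the same in the share of its change in bond order that C8-C6 has made and the charge on C9, all at the transition state.

Then comes C3-C9, at the opposite end of the dipole. For this bond the calculation finds that the share of its change in bond order that C3-C9 has made at the transition state of the acetyl member, 37%, is larger than that at the transition state of the hydrogen member, 22%. Within the hydrogen member, C3-C9 and C8-C6 are about equally far along at the transition state of the hydrogen member. As for the position along the path, the transition state is early in both members.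

What of the charges at the two ends of the dipole? At the carbon bearing the group, the charge on C8 at the transition state of the acetyl member, -0.18 e, is more positive than that at the transition state of the hydrogen member, -0.30 e. At the opposite end, the charge on C3 at the transition state of the acetyl member, -0.20 e, is more positive than that at the transition state of the hydrogen member, -0.30 e.

Where does each step end? The rings are `COC(=O)O[C@@H]1C[C@@H](C(C)=O)N(C)C1` and `COC(=O)O[C@H]1CCN(C)C1`, and the reaction energy in electronic energy between the separate, relaxed molecules of the two sides at ωB97M-V/def2-TZVP//B3LYP-D3(BJ)/def2-SVP in the gas phase for the hydrogen member, -75.8 kcal/mol, is lower than that for the acetyl member, -57.9 kcal/mol. The same structures also carry a second set of energies: the barrier in electronic energy above the separated molecules at B3LYP-D3(BJ)/def2-SVP in the gas phase for the hydrogen member, -5.8 kcal/mol, is lower than that for the acetyl member, 0.7 kcal/mol.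

Does the share of bond-order change at C3-C9 go along with the barrier here?

In this pair the lower barrier in electronic energy above the separated molecules at ωB97M-V/def2-TZVP//B3LYP-D3(BJ)/def2-SVP in the gas phase goes with the smaller share of its change in bond order that C3-C9 has made at the transition state.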